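`C/[CH:1]=[CH:6]/[CH:3]=[CH2:4].Fc1cc(F)cc(C[CH:9]=[O:8])c1`

A methyl group sits on C1 of the diene `C=C/C=C/C`, and the aldehyde `[O:8]=[CH:9]Cc1cc(F)cc(F)c1` carries a methylene on its carbonyl carbon C9, with a difluorophenyl ring beyond it. The second member has a trifluoromethyl group at the same position, in `C=C/C=C/C(F)(F)F`, and the same aldehyde. The variation therefore stands directly on an atom that takes on a new bond, while the aldehyde is common to both members. The step as drawn for the methyl member is `C/[CH:1]=[CH:6]/[CH:3]=[CH2:4].Fc1cc(F)cc(C[CH:9]=[O:8])c1>>C[C@@H:1]1[CH:6]=[CH:3][CH2:4][O:8][C@H:9]1Cc1cc(F)cc(F)c1`. Two bonds form, C1-C9 and C4-O8. C1-C6, C3-C4 and C9-O8 each drop to a single bond, and C6-C3 rises to a double bond. The product `C[C@@H:1]1[CH:6]=[CH:3][CH2:4][O:8][C@H:9]1Cc1cc(F)cc(F)c1` holds a ring of six atoms: C1, C6, C3, C4, O8 and C9.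

From these structures, the forecaster reasoned that the diene would supply electron density and the carbonyl would accept it. A methyl group on C1 should donate weakly and should ease the reaction. The forecaster reasoned that a trifluoromethyl group would do the opposite and would lower the diene's donor orbital. The forecaster concluded that the methyl member would have the lower barrier. It judged how wide that gap would be.

Unless something else is named, barriers are counted from the separated molecules and given in electronic energy, in the gas phase, at ωB97M-V/def2-TZVP//B3LYP-D3(BJ)/def2-SVP. On the order of the two members, the blind forecast that the methyl member would have the lower barrier does not hold: the barrier in electronic energy above the separated molecules at ωB97M-V/def2-TZVP//B3LYP-D3(BJ)/def2-SVP in the gas phase for the methyl member, 25.6 kcal/mol, is higher than that for the trifluoromethyl member, 23.8 kcal/mol. As for the size of the gap, the blind forecast of 4.0 kcal/mol for the gap by which the methyl member would lie below the other, both barriers taken in electronic energy above the separated molecules at ωB97M-V/def2-TZVP//B3LYP-D3(BJ)/def2-SVP in the gas phase, came out 5.8 kcal/mol too large. In the calculation, the barrier in electronic energy above the separated molecules at ωB97M-V/def2-TZVP//B3LYP-D3(BJ)/def2-SVP in the gas phase of the trifluoromethyl member lies 1.8 kcal/mol below that of the methyl member.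

Each member has an exo transition state, with the reacting atoms in a ring of six atoms. Bond orders are Wiberg bond orders in the IAO basis and charges are IAO charges, at B3LYP-D3(BJ)/def2-SVP. The transition state is central in both members. The group stands on C1, and the bond to ask about next is C1-C9, then C4-O8. How far has each come at the transition state, and what charge sits on the atoms they join? The two members are about the same in the share of its change in bond order that C1-C9 has made, the share of its change in bond order that C4-O8 has made, the charge on C4, the charge on C9 and the charge on O8, all at the transition state. Turning to the atom that bears the group, the charge on C1 at the transition state of the methyl member, -0.14 e, is more positive than that at the transition state of the trifluoromethyl member, -0.23 e.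

At the end of the step, the reaction energy in electronic energy between the separate, relaxed molecules of the two sides at ωB97M-V/def2-TZVP//B3LYP-D3(BJ)/def2-SVP in the gas phase for the trifluoromethyl member, -29.9 kcal/mol, is lower than that for the methyl member, -27.9 kcal/mol. For the method that supplied the geometries, the barrier in electronic energy above the separated molecules at B3LYP-D3(BJ)/def2-SVP in the gas phase for the trifluoromethyl member, 16.5 kcal/mol, is lower than that for the methyl member, 19.4 kcal/mol.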